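`O=[C:9]=[C:6](F)F.CC(C)(Br)[C:2]#[CH:1]`

Two fluorine atoms sit on C6 of the ketene `O=[C:9]=[C:6](F)F`, and the neighbouring C9 carries the oxygen as its carbonyl carbon. In the alkyne `CC(C)(Br)[C:2]#[CH:1]`, C1 is the unsubstituted end of the triple bond and holds a hydrogen, whereas C2 is bonded to a carbon that bears two methyl groups and a bromine atom. The two molecules have carbon-carbon multiple bonds to offer each other, and joining them end to end closes a four-membered ring. The two ketene carbons differ from each other and so do the two alkyne carbons, so the ring can close in two ways.

In one orientation, drawn as `O=[C:9]=[C:6](F)F.CC(C)(Br)[C:2]#[CH:1]>>CC(C)(Br)[C:2]1=[CH:1][C:9](=O)[C:6]1(F)F`, the unsubstituted carbon goes to the carbonyl carbon: C9-C1 forms and C6-C2 forms, and the product is `CC(C)(Br)[C:2]1=[CH:1][C:9](=O)[C:6]1(F)F`. In the other orientation, the substituted carbon goes to the carbonyl carbon: C9-C2 forms and C6-C1 forms, and the product is `CC(C)(Br)[C:2]1=[CH:1][C:6](F)(F)[C:9]1=O`. The carbonyl group then stands next to C1 in one product and next to C2 in the other. On both paths C6-C9 drops to a single bond, and the triple bond between C1 and C2 ends as the double bond of the ring. Two questions stand open. Which orientation has the lower barrier, and in what do the two transition states differ?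

For the progress of the bonds along each path, the bond orders are of Wiberg's kind, in the IAO basis, at B3LYP-D3(BJ)/def2-SVP. With the carbonyl carbon heading for C1, the optimised saddle point shows lengths of 2.82 Å for C6-C2 and 2.00 Å for C9-C1 at the transition state of the unsubstituted carbon to carbonyl carbon path. How far have the forming bonds come at that structure? On average the two forming bonds stand at 19% of their change in bond order. With the carbonyl carbon heading for C2, the saddle point has lengths of 2.67 Å for C6-C1 and 1.94 Å for C9-C2 at the transition state of the substituted carbon to carbonyl carbon path. The same question applies to this structure. On average the two forming bonds stand at 22% of their change in bond order.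

How high do the two saddle points lie? The level is ωB97M-V/def2-TZVP//B3LYP-D3(BJ)/def2-SVP in the gas phase, the energies are given in electronic energy and a barrier is counted from the separated molecules, unless something else is named. For the two barriers, from the unsubstituted carbon to carbonyl carbon path to the substituted carbon to carbonyl carbon path the barrier in electronic energy above the separated molecules at ωB97M-V/def2-TZVP//B3LYP-D3(BJ)/def2-SVP in the gas phase goes up by 1.6 kcal/mol, from 5.8 kcal/mol to 7.4 kcal/mol. The unsubstituted carbon to carbonyl carbon path is favoured over the substituted carbon to carbonyl carbon path, of the paths computed.

What do the products contribute? Both rings hold the same atoms, with the carbonyl group and the difluorinated carbon exchanged. The reaction energy in electronic energy between the separate, relaxed molecules of the two sides at ωB97M-V/def2-TZVP//B3LYP-D3(BJ)/def2-SVP in the gas phase on the unsubstituted carbon to carbonyl carbon path, -75.2 kcal/mol, and that on the substituted carbon to carbonyl carbon path, -75.5 kcal/mol, are about the same. Next come the transition states themselves. Where do they stand on the way from the starting molecules to the rings? The transition state is early in both paths. How much of their change in bond order have the forming bonds made in the two structures? The mean share of their change in bond order that the two forming bonds have made at the transition state of the unsubstituted carbon to carbonyl carbon path, 19%, and that at the transition state of the substituted carbon to carbonyl carbon path, 22%, are about the same. Which of the two forming bonds has come further on each path? At the transition state of the unsubstituted carbon to carbonyl carbon path, C6-C2 is less advanced than C9-C1, and C9-C2 is further along than C6-C1 at the transition state of the substituted carbon to carbonyl carbon path. How evenly do the two forming bonds advance on each path? The synchronicity at the transition state of the unsubstituted carbon to carbonyl carbon path, 0.37, is smaller than that at the transition state of the substituted carbon to carbonyl carbon path, 0.46. Finally, the barrier in electronic energy above the separated molecules at B3LYP-D3(BJ)/def2-SVP in the gas phase on the substituted carbon to carbonyl carbon path, 3.0 kcal/mol, is higher than that on the unsubstituted carbon to carbonyl carbon path, 0.9 kcal/mol.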